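Which bonds are made and broken in `[CH3:6][OH:5].COc1ccccc1C[CH:8]=[O:1]>>[CH2:6]=[O:5].COc1ccccc1C[CH2:8][OH:1]`, and what can be said of the barrier of this step? The step drawn here, read from left to right, is an uncatalysed transfer of two hydrogens from an alcohol to a carbonyl group. Two bonds form, H6-C8 and H5-O1, and two break, H6-C6 and O5-H5. H6 passes from C6 to C8, and H5 passes from O5 to O1. C6-O5 rises to a double bond, and C8-O1 drops to a single bond. The alcohol `[CH3:6][OH:5]` is methanol: C6 carries three hydrogens, H6 among them, and O5 carries H5. The carbonyl partner `COc1ccccc1C[CH:8]=[O:1]` is an aldehyde: C8 is double-bonded to O1 and carries one hydrogen and a methylene group. That methylene group joins C8 to a benzene ring, and a methoxy group stands on the neighbouring ring carbon. The products are formaldehyde `[CH2:6]=[O:5]` and the alcohol `COc1ccccc1C[CH2:8][OH:1]`, in which C8 bears two hydrogens, the former H6 among them. Every structure stays as optimised in the gas phase; a solvent model changes the energy alone; every barrier is taken from the separated molecules; barriers are told in electronic energy, at B3LYP-D3(BJ)/def2-SVP. In the gas phase this step's barrier is 20.8 kcal/mol; in a conductor-like polarizable continuum model of toluene it is 22.3 kcal/mol: a change of +1.5 kcal/mol. Taking the 249 counted steps of the class together, a median shift of +1.4 kcal/mol is found, and a span of +1.0 kcal/mol to +1.7 kcal/mol for eight of ten; this step is one of the counted; it lies within that span. With a further step of the class in view, the class's rule gives that step's barrier in the conductor-like model of toluene as the one in the gas phase plus 1.4 kcal/mol; the margin that goes with the estimate is 0.4 kcal/mol (so far does the span reach from its median); the margin takes up the spread of the shift: how near a continuum model comes to a real solvent is another matter. With this step's own numbers the rule reads 20.8 kcal/mol plus 1.4 kcal/mol, or 22.2 kcal/mol; computed in the conductor-like model of toluene, the barrier is 22.3 kcal/mol, so that 0.1 kcal/mol lies between the two, inside the margin; had nothing been added, 1.5 kcal/mol would lie between the two. B3LYP-D3(BJ)/def2-SVP puts this step's gas-phase barrier too low: on the same geometries ωB97M-V/def2-TZVP gives 30.0 kcal/mol.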